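Question: how does the trimethylsilyl group of `CC[C@@H](C(C)=O)[Si](C)(C)C` pass from carbon to oxygen to give `CC/C=C(/C)O[Si](C)(C)C`, where on the path does the transition state lie, and how high is the barrier?

Start with the drawn structures, written with labels as `CC[C@@H:6]([C:2](C)=[O:9])[Si:7](C)(C)C>>CC/[CH:6]=[C:2](/C)[O:9][Si:7](C)(C)C`. In the reactant C6 is a stereocentre that carries four different things: an ethyl group, a hydrogen, the silicon Si7 with its three methyl groups, and the carbonyl carbon C2. C2 in turn bears a methyl group and the doubly bonded oxygen O9. Silicon and oxygen are thus held apart by two atoms only, C6 and C2. In the product the silicon sits on O9, and C6 and C2 are joined by a double bond. Reading one structure against the other gives the list of changes. Si7-O9 forms. Si7-C6 breaks. C6-C2 rises to a double bond. C2-O9 drops to a single bond.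

What would one expect from the structures alone? The forecaster pictured the silicon swinging over from C6 to O9 while bound to both atoms at once. It reasoned that silicon readily accepts an additional ligand, so the exchange should go through a single transition state with no intermediate. From the same willingness of silicon to take on a further ligand, the forecaster expected the bond to oxygen to develop before the bond to carbon is stretched. The forecaster argued that bond making and bond breaking must both be partly advanced for such a bridge to exist, so the transition state should be central. For the barrier the forecaster thought of a cyclic transition state on a path toward a product with a silicon-oxygen bond in place of a silicon-carbon bond, and from this it guessed a value for the height.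

Now follow the path from the reactant end. Two conventions are needed: unless something else is named, an energy here is an electronic energy at B3LYP-D3(BJ)/def2-SVP in the gas phase, and a barrier is counted from the minimum at the reactant end of the path, and bond orders are Wiberg bond orders in the IAO basis. The place to look is the silicon and its two partners, C6 and O9. In the calculation, at 2% of the stretch of the path in which the bonds change the electronic energy at B3LYP-D3(BJ)/def2-SVP in the gas phase is 15.2 kcal/mol above the minimum at the reactant end of the path, with Si7-O9 at 2.52 Å (bond order 0.07), Si7-C6 at 1.96 Å (0.76). The next thing to find is the top of the path: the transition state lies at 50% of the stretch of the path in which the bonds change. Its place among the bond changes: the blind forecast that the transition state would be central holds: judged by how far the bond changes have come, the transition state is central. At that top the optimised path has a barrier in electronic energy above the minimum at the reactant end of the path at B3LYP-D3(BJ)/def2-SVP in the gas phase that comes to 37.8 kcal/mol. A single-point energy on the same geometries yields a barrier in electronic energy above the minimum at the reactant end of the path at ωB97M-V/def2-TZVP//B3LYP-D3(BJ)/def2-SVP in the gas phase that comes to 34.1 kcal/mol. As to the height, the blind forecast of 30.0 kcal/mol for the barrier in electronic energy above the minimum at the reactant end of the path at B3LYP-D3(BJ)/def2-SVP in the gas phase came out 7.8 kcal/mol too low.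

Beyond the top, look again at the same two distances around silicon. On the product side, at 75% of the stretch of the path in which the bonds change the electronic energy at B3LYP-D3(BJ)/def2-SVP in the gas phase is 28.2 kcal/mol above the minimum at the reactant end of the path, with Si7-O9 at 1.82 Å (bond order 0.60), Si7-C6 at 2.59 Å (0.10).

Do the two bonds at silicon change one after the other? The computed halfway marks are these: Si7-O9 is half changed at 51% of the stretch of the path in which the bonds change, and Si7-C6 is half changed at 47% of that stretch. The blind forecast that Si7-O9 would change before Si7-C6 along the path stays open: the calculation does not settle it. Regarding the shape of the whole path, the forecast that the path would run in one stage holds: the path runs in one stage.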